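Student: Everyone quotes "the barrier" of a step, but which number is that?

Tutor: Let us take a real case, and the bonds come into it straight away: the bonds to make and break are those of `CC[C:8]([CH2:3]C)([O-:7])[C:1](C1OCCO1)=[O:5]>>CC[C:8](=[O:7])[C@@:1](C1OCCO1)([CH2:3]C)[O-:5]`, where C3-C1 forms and C8-C3 breaks. Read the left side slowly. C8 carries two ethyl groups and the oxide O7, and C1 is the carbonyl carbon, double-bonded to O5. C3 is the methylene end of one ethyl group, and that whole group moves from C8 to C1. O7-C8 rises to a double bond, and C1-O5 drops to a single bond. The formal negative charge stands on O7 on the left and on O5 on the right. The ring of five atoms with its two oxygens appears on both sides unchanged.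

The step drawn here, read from left to right, is an alpha-ketol rearrangement of an alkoxide, a carbon group passing from the carbinol carbon to the carbonyl carbon.

Two questions are open. How high is the saddle point between these two structures? And how far does that number move when the kind of energy changes? One saddle point can be quoted as several numbers, so we need a starting convention: unless something else is named, barriers are counted from the reactant at its lowest located minimum and given in electronic energy, in a conductor-like polarizable continuum model of water, at ωB97M-V/def2-TZVP//B3LYP-D3(BJ)/ma-def2-SVP (with p functions on hydrogen); the geometries were optimised in that medium too.

For this saddle point, the calculation arrives at a barrier of 18.9 kcal/mol at ωB97M-V/def2-TZVP//B3LYP-D3(BJ)/ma-def2-SVP (with p functions on hydrogen) in a conductor-like polarizable continuum model of water, in electronic energy, above the reactant at its lowest located minimum. So far, the vibrations of the molecule play no part.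

Zero-point energy is the energy of vibration that a molecule keeps even in its lowest vibrational state.

Counting that term, the same saddle point comes out with a barrier of 17.5 kcal/mol at ωB97M-V/def2-TZVP//B3LYP-D3(BJ)/ma-def2-SVP (with p functions on hydrogen) in a conductor-like polarizable continuum model of water, in electronic energy with zero-point energy, above the reactant at its lowest located minimum. Seen as a shift, the barrier, counted from the reactant at its lowest located minimum, falls by 1.4 kcal/mol when electronic energy with zero-point energy takes the place of electronic energy at B3LYP-D3(BJ)/ma-def2-SVP (with p functions on hydrogen) in a conductor-like polarizable continuum model of water.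

Enthalpy comes next, with a barrier of 17.5 kcal/mol at ωB97M-V/def2-TZVP//B3LYP-D3(BJ)/ma-def2-SVP (with p functions on hydrogen) in a conductor-like polarizable continuum model of water, in enthalpy, above the reactant at its lowest located minimum.

Then comes free energy, where the harmonic treatment of the vibrations gives a barrier of 17.9 kcal/mol at ωB97M-V/def2-TZVP//B3LYP-D3(BJ)/ma-def2-SVP (with p functions on hydrogen) in a conductor-like polarizable continuum model of water, in free energy (harmonic, 1 atm), above the reactant at its lowest located minimum. What about the low modes? Handled after Grimme, they give a barrier of 17.7 kcal/mol at ωB97M-V/def2-TZVP//B3LYP-D3(BJ)/ma-def2-SVP (with p functions on hydrogen) in a conductor-like polarizable continuum model of water, in free energy (low modes after Grimme, 1 atm), above the reactant at its lowest located minimum.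

And the standard state? Switching it leaves us with a barrier of 17.7 kcal/mol at ωB97M-V/def2-TZVP//B3LYP-D3(BJ)/ma-def2-SVP (with p functions on hydrogen) in a conductor-like polarizable continuum model of water, in free energy (low modes after Grimme, 1 M), above the reactant at its lowest located minimum. The harmonic treatment at that standard state has a barrier of 17.9 kcal/mol at ωB97M-V/def2-TZVP//B3LYP-D3(BJ)/ma-def2-SVP (with p functions on hydrogen) in a conductor-like polarizable continuum model of water, in free energy (harmonic, 1 M), above the reactant at its lowest located minimum. As a shift, the barrier, counted from the reactant at its lowest located minimum, falls by 1.2 kcal/mol when free energy (low modes after Grimme, 1 M) takes the place of electronic energy at B3LYP-D3(BJ)/ma-def2-SVP (with p functions on hydrogen) in a conductor-like polarizable continuum model of water.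

Last, where does the step lead? The step has a reaction energy of -6.6 kcal/mol at B3LYP-D3(BJ)/ma-def2-SVP (with p functions on hydrogen) in a conductor-like polarizable continuum model of water, in electronic energy, between the minima at the two ends of the path. It also has a reaction energy of -5.7 kcal/mol at ωB97M-V/def2-TZVP//B3LYP-D3(BJ)/ma-def2-SVP (with p functions on hydrogen) in a conductor-like polarizable continuum model of water, in electronic energy, between the minima at the two ends of the path.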